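Given `C1C[C:3](=[O+:9][O-:2])C1.CC(=O)OCCC[SH:5]>>CC(=O)OCCC[S:5][C:3]1([O:9][OH:2])CCC1`, which bonds change, and between which named atoms, as the two molecules on the left become the one on the right?

The step drawn here, read from left to right, is an addition of the S-H bond of a single thiol molecule across a carbonyl oxide, computed in the gas phase.

The bonds to be made are C3-S5 and O2-H5, and the bond to be broken is S5-H5. The carbonyl oxide `[O-:2][O+:9]=[C:3]1CCC1` is built on a four-membered carbon ring. One ring member, C3, carries a double bond to O9, which bears a formal positive charge; O9 is bonded in turn to the terminal O2, which bears a formal negative charge. The thiol `CC(=O)OCCC[SH:5]` has an unbranched chain of three methylene carbons: one end holds the oxygen of an acetate ester, the other holds S5, and S5 carries H5. The product `CC(=O)OCCC[S:5][C:3]1([O:9][OH:2])CCC1` is a single neutral molecule. In it C3 is a ring carbon with S5 and O9 as its two substituents. C3-O9 drops to a single bond. H5 passes from S5 to O2, and O9 and O2 now make up a hydroperoxy group on C3. S5 links C3 to the methylene end of the chain.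

Each reaction energy is taken between the separate, relaxed molecules of the two sides; the geometries come from B3LYP-D3(BJ)/def2-SVP and stay the same at both levels; the energies are electronic, in the gas phase. From M06-2X/def2-TZVP to ωB97M-V/def2-TZVP this step's reaction energy goes from -54.0 kcal/mol to -53.1 kcal/mol; that is a shift of +0.9 kcal/mol. Among the 92 steps counted for this class, the same change of level shifts the reaction energy by +0.9 kcal/mol in the median, by +0.7 kcal/mol to +1.2 kcal/mol in eight of ten; this step is among those counted and lies inside that span. For a further step of this class, the estimate of the reaction energy at ωB97M-V/def2-TZVP is the value at M06-2X/def2-TZVP plus 0.9 kcal/mol, allowing 0.3 kcal/mol, as far as that span reaches from the median; such a margin covers the move from one level to the other and says nothing of the error left at the second. Worked on this step, -54.0 kcal/mol plus 0.9 kcal/mol makes -53.1 kcal/mol: the value at ωB97M-V/def2-TZVP, to the tenth; without the median shift the two values lie 0.9 kcal/mol apart.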